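`C[N:9]=[C:3]=[N:6]c1ccoc1.C[C:2](=[O:5])[OH:8]`

Notes to self, reading the structures first. The carbodiimide has C3 as its central carbon, flanked by N9 and N6. N9 carries a methyl group and N6 carries a furan ring. In the acid, C2 carries a methyl group, the carbonyl oxygen O5 and the hydroxyl oxygen O8, and H8 sits on O8.

The step as drawn: `C[N:9]=[C:3]=[N:6]c1ccoc1.C[C:2](=[O:5])[OH:8]>>C[NH:9]/[C:3](=[N:6]/c1ccoc1)[O:5][C:2](C)=[O:8]`

The step drawn here, read from left to right, is an addition of a carboxylic acid to a carbodiimide over a ring of six, giving the O-acylisourea.

Reading the two sides against each other, N9-H8 and C3-O5 form, and O8-H8 breaks. N9-C3 drops to a single bond, O5-C2 drops to a single bond, and C2-O8 rises to a double bond.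

How high should this be? From the structures one would expect one cyclic transition state, with O5 attacking C3 while H8 travels from O8 to N9. The forecaster reasoned that the acid would act as nucleophile and proton donor at once. The forecaster judged that this cyclic arrangement would give a poor geometry for the proton transfer. It also reasoned that a lone acid would have no second acid or base to relay the proton. On the energy of the whole step, the forecaster reasoned that leaving the high-energy heterocumulene should release energy. It thought the product would remain an activated species.

Now for the numbers. Barriers are counted from the separated molecules; unless something else is named they are given in electronic energy, in the gas phase, at ωB97M-V/def2-TZVP//B3LYP-D3(BJ)/def2-SVP. For the bare electronic energy the calculation gives a barrier of 8.5 kcal/mol in electronic energy above the separated molecules at ωB97M-V/def2-TZVP//B3LYP-D3(BJ)/def2-SVP in the gas phase. The blind forecast of 25.0 kcal/mol for the barrier in electronic energy above the separated molecules at ωB97M-V/def2-TZVP//B3LYP-D3(BJ)/def2-SVP in the gas phase was 16.5 kcal/mol too high.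

Next I keep the saddle point and the zero and vary the kind of energy, one term at a time. Zero-point energy is the vibrational energy that a molecule keeps even at absolute zero. With that term included, the step has a barrier of 7.1 kcal/mol in electronic energy with zero-point energy above the separated molecules at ωB97M-V/def2-TZVP//B3LYP-D3(BJ)/def2-SVP in the gas phase. Enthalpy gives a barrier of 6.7 kcal/mol in enthalpy above the separated molecules at ωB97M-V/def2-TZVP//B3LYP-D3(BJ)/def2-SVP in the gas phase. Then comes the free energy, starting from the harmonic treatment, with a barrier of 18.8 kcal/mol in free energy (harmonic, 1 atm) above the separated molecules at ωB97M-V/def2-TZVP//B3LYP-D3(BJ)/def2-SVP in the gas phase. Treating the low modes after Grimme gives a barrier of 19.9 kcal/mol in free energy (low modes after Grimme, 1 atm) above the separated molecules at ωB97M-V/def2-TZVP//B3LYP-D3(BJ)/def2-SVP in the gas phase. The standard state is the remaining switch. The harmonic route arrives at a barrier of 16.9 kcal/mol in free energy (harmonic, 1 M) above the separated molecules at ωB97M-V/def2-TZVP//B3LYP-D3(BJ)/def2-SVP in the gas phase, and the Grimme route arrives at a barrier of 18.0 kcal/mol in free energy (low modes after Grimme, 1 M) above the separated molecules at ωB97M-V/def2-TZVP//B3LYP-D3(BJ)/def2-SVP in the gas phase.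

Then the zero itself. Everything so far counts from the separated molecules. The calculation also puts the saddle point at a barrier of 17.3 kcal/mol in electronic energy above the complex of the two partners at ωB97M-V/def2-TZVP//B3LYP-D3(BJ)/def2-SVP in the gas phase. For the free energy I note a barrier of 15.4 kcal/mol in free energy (low modes after Grimme, 1 M) above the complex of the two partners at ωB97M-V/def2-TZVP//B3LYP-D3(BJ)/def2-SVP in the gas phase. As for the gap between the two zeros, counted from the complex of the two partners the barrier in electronic energy at B3LYP-D3(BJ)/def2-SVP in the gas phase is 13.4 kcal/mol higher than counted from the separated molecules. The depth of the complex is no sharp number here: in a double-zeta basis close partners borrow each other's basis functions, and that lowers both the complex and the transition state by a few kcal/mol against the separated molecules.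

Last, where the step leads: the O-acylisourea `CN/C(=N/c1ccoc1)OC(C)=O`. The step has a reaction energy of -10.7 kcal/mol in electronic energy between the minima at the two ends of the path at ωB97M-V/def2-TZVP//B3LYP-D3(BJ)/def2-SVP in the gas phase. The geometry level shows a reaction energy of -8.7 kcal/mol in electronic energy between the minima at the two ends of the path at B3LYP-D3(BJ)/def2-SVP in the gas phase. The two sides show a reaction energy of -19.5 kcal/mol in electronic energy between the separate, relaxed molecules of the two sides at ωB97M-V/def2-TZVP//B3LYP-D3(BJ)/def2-SVP in the gas phase. The blind forecast of -15.0 kcal/mol for the reaction energy in electronic energy between the separate, relaxed molecules of the two sides at ωB97M-V/def2-TZVP//B3LYP-D3(BJ)/def2-SVP in the gas phase was 4.5 kcal/mol too high.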